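`C[S@:6](=[O:1])[S:5][CH2:2]c1cccc(C#N)c1>>C[S:6][OH:1].N#Cc1cccc([CH:2]=[S:5])c1`

`C[S@:6](=[O:1])[S:5][CH2:2]c1ccccc1>>C[S:6][OH:1].c1ccc([CH:2]=[S:5])cc1`

Taken from left to right as drawn, the one reaction is a syn elimination of a thiosulfinate over five centres, giving a thiocarbonyl compound and a sulfenic acid and so is the other.

Same in both members: the five named atoms H2, C2, S5, S6 and O1, and everything that happens to their bonds, written down once here. Left-hand side, for the 3-cyanophenyl member and the phenyl member alike: one molecule, where S6 carries a methyl group, has a double bond to O1 and is bonded to S5; S5 is bonded to C2, and C2 carries H2 and an aromatic ring. Right-hand side: two molecules. One is the sulfenic acid, with the chain S6-O1-H2; the other is the thiocarbonyl compound, with the ring on C2.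

New on the right: H2-O1 forms. Gone: H2-C2 breaks and S5-S6 breaks. C2-S5 rises to a double bond, and S6-O1 drops to a single bond.

The one change between the members is a cyano group on the ring. The 3-cyanophenyl member has it at ring position three, counting the ring carbon bonded to C2 as position one; the phenyl member has a hydrogen there. On the left the group belongs to the thiosulfinate, on the right to the thiocarbonyl compound, each time two ring bonds from the ring carbon next to C2.

Only the medium changes; the reaction energies stay electronic and at B3LYP-D3(BJ)/def2-SVP; in the solvent model no structure is relaxed again: reactants and products stand as optimised in the gas phase; lower means more negative or less positive, and a lower member is named only where the two differ by more than 1.0 kcal/mol; right-hand side less left-hand side, taken between the separate, relaxed molecules of the two sides: that is either member's reaction energy. For the reaction energy in the gas phase the calculation returns 14.2 kcal/mol for the 3-cyanophenyl member and 12.6 kcal/mol for the phenyl member; the difference comes to 1.6 kcal/mol, and the lower value belongs to the phenyl member. Taken in a conductor-like polarizable continuum model of toluene, the reaction energy is 13.1 kcal/mol in the 3-cyanophenyl member's case and 11.2 kcal/mol in the phenyl member's; the difference comes to 1.9 kcal/mol, and the lower value belongs to the phenyl member. The difference, the phenyl member's reaction energy less the 3-cyanophenyl member's, is what a formal exchange would cost or give: the phenyl member's reaction forwards together with the 3-cyanophenyl member's backwards. The 3-cyanophenyl member's reaction energy shifts by -1.1 kcal/mol between the gas phase and the conductor-like model of toluene; the phenyl member's shifts by -1.4 kcal/mol; the difference was -1.6 kcal/mol and becomes -1.9 kcal/mol: a change of 0.3 kcal/mol. From 51 reactions of this class 64 pairs were formed and counted: 0.2 kcal/mol is the median size of a difference's change, 1.2 kcal/mol that of a reaction energy's shift; in eight pairs out of ten the change is 0.7 kcal/mol or less; for the 52 pairs that can be ranked in the gas phase, the ranking in the conductor-like model of toluene is the same in 49, reversed in none and too close to call in 3; that count includes this pair. Looking ahead to the next pair of this class, take the difference as it stands in the gas phase and use that value in the conductor-like model of toluene: eight pairs out of ten stay within 0.7 kcal/mol; of the 52 ranked pairs the ranking survives in 49; single reaction energies are shifted at least twice as much, 1.2 kcal/mol against 0.2 kcal/mol in the median; the accuracy of the continuum model is not what these counts test. In this pair the difference changes by 0.3 kcal/mol, within the rule's 0.7 kcal/mol; and the phenyl member keeps the lower reaction energy from the gas phase to the conductor-like model of toluene.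

How often such an estimate holds was counted on some computed cases of the class; for further cases it may hold less often.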